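`C[SiH:1](C)[O:8]/[CH:6]=[CH:5]\[C:7](c1ccc(C#N)cc1)=[O:9]`

Two methyl groups and a hydrogen sit on the silicon atom Si1, whose fourth bond runs to O8; a benzene ring with a cyano group para to the point of attachment sits on the carbonyl carbon C7. The step is drawn as `C[SiH:1](C)[O:8]/[CH:6]=[CH:5]\[C:7](c1ccc(C#N)cc1)=[O:9]>>C[SiH:1](C)[O:9]/[C:7](c1ccc(C#N)cc1)=[CH:5]\[CH:6]=[O:8]`. The step drawn here, read from left to right, is a 1,5-shift of a silyl group between the two oxygens of a silyl enol ether of a 1,3-dicarbonyl compound. In the reactant, O8 is the enol oxygen: it is bonded to Si1 and to C6, and C6 carries one hydrogen and a double bond to C5. C5 carries one hydrogen and a single bond to C7. C7 carries the cyano-substituted benzene ring and a double bond to the ketone oxygen O9, which has no other neighbour. As drawn, O8 and C7 stand cis across the C5-C6 double bond. The chain O8, C6, C5, C7, O9 links the two oxygens through three carbon atoms, and hydrogen is the sole substituent on C5 and on C6. The two methyl groups and the hydrogen on Si1 keep their bonds to silicon, and the benzene ring keeps its bond to C7. The new bond O9-Si1 forms and O8-Si1 breaks. C7-C5 rises to a double bond and C6-O8 rises to a double bond, while O9-C7 drops to a single bond and C5-C6 drops to a single bond. The product is a silyl enol ether at the aryl-bearing carbon C7, with O9 and C6 cis across the new double bond, and C6 is now an aldehyde carbon with O8 as its carbonyl oxygen. Barriers from the reactant at its lowest located minimum, in electronic energy, in the gas phase, on geometries optimised at B3LYP-D3(BJ)/def2-SVP. This step's barrier is 9.4 kcal/mol at M06-2X/def2-TZVP and 8.1 kcal/mol at ωB97M-V/def2-TZVP: it moves by -1.3 kcal/mol. Among the 100 steps of its class computed alike the median move is -1.3 kcal/mol; between -1.8 kcal/mol and -0.6 kcal/mol lie eight of ten: this step lies inside that span. In eight of ten or more of these steps the class's median, added to the barrier at M06-2X/def2-TZVP, gave the barrier at ωB97M-V/def2-TZVP to within 0.7 kcal/mol: on a next step of the class computed alike allow for that much. For this step too the sum came within the allowance: 8.1 kcal/mol, 0.0 kcal/mol from its barrier at ωB97M-V/def2-TZVP; taken as it is, the barrier at M06-2X/def2-TZVP misses that at ωB97M-V/def2-TZVP by 1.3 kcal/mol; this step is itself among the 100 steps counted.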